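`O=[S:8]1(=O)[CH2:4][CH:9]=[C:3](c2ncco2)[C@@H:6]1c1ccccc1>>O=[S:8]=O.c1ccc(/[CH:6]=[C:3](/c2ncco2)[CH:9]=[CH2:4])cc1`

`O=[S:8]1(=O)[CH2:4][CH:9]=[C:3](Cl)[C@H:6]1c1ccccc1>>O=[S:8]=O.Cl/[C:3]([CH:9]=[CH2:4])=[CH:6]/c1ccccc1`

The two reactions drawn here belong to one class: read from left to right, each is a cheletropic loss of sulfur dioxide from a 3-sulfolene to a diene.

One change separates the two drawings: C3 carries an oxazol-2-yl group in the oxazol-2-yl member and a chloro group in the chloro member. The oxazol-2-yl group is a five-membered ring holding one oxygen and one nitrogen, joined through the carbon between those two; the chloro group is a single chlorine atom. Each reactant is itself a five-membered ring, made of one sulfur and four carbons. The sulfur bears two oxygens, each by a double bond. Going round the ring from the sulfur: S8, the methylene carbon C4, the alkene carbons C9 and C3, then C6, which closes back to S8. C6 holds one hydrogen and a phenyl group.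

In both members two bonds break, C4-S8 and C6-S8, and no bond forms between atoms that were unconnected. Along the carbon chain, C4-C9 rises to a double bond, C3-C6 rises to a double bond, and C9-C3 drops to a single bond. The varied group sits on C3, an atom with no bond to S8. C3 is directly bonded to C6, a carbon whose bond to S8 breaks.

The products are sulfur dioxide, made of S8 and its two oxygens, and an open-chain diene. In that diene C4 is a methylene end, C3 is an inner carbon still carrying the varied group, and C6 is the other end, still carrying the phenyl group.

The energies at both levels rest on the geometries optimised at B3LYP-D3(BJ)/def2-SVP; electronic energy and the gas phase apply to every barrier here; either member's barrier starts from the reactant at its lowest located minimum; gaps of 1.0 kcal/mol or less are left uncalled.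

The oxazol-2-yl member comes to a barrier of 31.0 kcal/mol at M06-2X/def2-TZVP, the chloro member to one of 32.1 kcal/mol: the two lie 1.1 kcal/mol apart, and the oxazol-2-yl member has the lower barrier.

The oxazol-2-yl member's barrier stands at 34.0 kcal/mol and the chloro member's at 34.7 kcal/mol at ωB97M-V/def2-TZVP, a gap of 0.7 kcal/mol: too close to call.

The oxazol-2-yl member's barrier moves by +3.0 kcal/mol from M06-2X/def2-TZVP to ωB97M-V/def2-TZVP, the chloro member's by +2.6 kcal/mol; the chloro member's barrier less the oxazol-2-yl member's makes a gap of +1.1 kcal/mol before the change and of +0.7 kcal/mol after, a move of 0.4 kcal/mol.

Over 397 counted pairs, made of 293 reactions of this class, the median size of a barrier's move is 2.1 kcal/mol, that of a gap's move 0.2 kcal/mol; 0.4 kcal/mol or less is the move of eight gaps in ten; 240 of the pairs have a gap that is called at M06-2X/def2-TZVP: at ωB97M-V/def2-TZVP the order is kept in 227 of these, turned round in none and too close to call in 13; this pair is one of those counted.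

If a further pair of this class is in question, the gap at M06-2X/def2-TZVP stands for the gap at ωB97M-V/def2-TZVP, give or take 0.4 kcal/mol in eight cases of ten; against a gap's 0.2 kcal/mol, a barrier's own median move is 2.1 kcal/mol: twice as much or more; what is counted is what the change of level does to a pair's gap, not the error of either level.

For this pair the gap's move is 0.4 kcal/mol: within the 0.4 kcal/mol that covers eight cases of ten; the pair's order, called at M06-2X/def2-TZVP, comes too close to call at ωB97M-V/def2-TZVP.

How often such an estimate holds was counted on some computed cases of the class; for further cases it may hold less often.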